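Given `c1cc[n:3]cc1.CCC[CH2:7][Cl:2]>>CCC[CH2:7][n+:3]1ccccc1.[Cl-:2]`, the forecaster pictured N3 attacking C7 from the back side and pushing Cl2 out in a single move. The step drawn here, read from left to right, is a Menshutkin-type alkylation of an azine at nitrogen by an alkyl halide. Partner A is `c1cc[n:3]cc1`, which bears N3, and partner B is `CCC[CH2:7][Cl:2]`, which bears Cl2 and C7.

Partner A is a ring of six atoms, five of them carbon and one nitrogen. In partner B a chain of four carbons ends in the methylene carbon C7, which carries Cl2. The drawing demands one new bond, N3-C7, and the loss of one bond, C7-Cl2. Two neutral molecules go in, and a ring cation with the butyl chain on its nitrogen comes out beside a chloride ion.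

The forecaster reasoned that C7 should be open to attack from the back side as a primary carbon. It thought the propyl chain would neither help nor harm the carbon under attack much. It judged partner A a moderate nucleophile whose ring hydrogens should stay clear of the methylene hydrogens on approach. Chloride was thought to be an adequate leaving group short of an excellent one. The forecaster expected a fairly strong carbon-chlorine bond to resist. The forecaster inferred a figure for the barrier above the complex of the two partners from this balance of an accessible carbon and a reluctant bond.

For the geometry the forecaster reasoned that both changing bonds should be long at the transition state because both would join heavy atoms. It inferred one length for N3-C7 from the value that bond should have in the product. It inferred another for C7-Cl2 from the value that bond should have at rest. It expected the two bonds to be nearly symmetric in bond order. It also expected C7-Cl2 to be stretched by a larger fraction than N3-C7 would be shortened. The forecaster concluded that the transition state would be central.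

The calculation takes these questions one at a time. Along the path the bonds change in one stage. The breaking bond begins with C7-Cl2 measuring 1.84 Å at the reactant end of the path. The optimised transition state then has C7-Cl2 measuring 2.33 Å at the transition state. The forecast of 2.40 Å for C7-Cl2 came out 0.07 Å too long, which counts as a hit. For the new bond the path ends with N3-C7 measuring 1.49 Å at the product end of the path. The saddle point itself holds N3-C7 measuring 2.26 Å at the transition state. The forecast of 2.10 Å for N3-C7 came out 0.16 Å too short. Seen along the three reacting atoms, the attack takes place with an angle N3-C7-Cl2 of 162° at the transition state.

A second measure comes next, and by bond order is meant the Wiberg bond order in the IAO basis, by charge the IAO charge, at B3LYP-D3(BJ)/ma-def2-SVP (with p functions on hydrogen). The saddle point carries N3-C7 with a bond order of 0.27 at the transition state and C7-Cl2 with a bond order of 0.48. N3-C7 stands at 28% of its change in bond order, and C7-Cl2 stands at 49% of its change in bond order. The two bonds are thus less symmetric in bond order than the forecaster expected. On average the two forming and breaking bonds stand at 39% of their change in bond order. The blind forecast that the transition state would be central does not hold: the transition state is early.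

The charges can be read across the same stretch of the path. The three reacting atoms open with N3 with a charge of -0.33 e at the reactant end of the path, C7 with a charge of -0.19 e and Cl2 with a charge of -0.20 e. The saddle point then carries N3 with a charge of -0.21 e at the transition state, C7 with a charge of -0.05 e and Cl2 with a charge of -0.64 e. Counted by molecule, partner A has given up 0.21 e of charge at the transition state, and partner B has taken up 0.21 e of charge at the transition state.

The frontier orbitals belong beside these charges. Partner A has the HOMO of partner A at -7.4 eV at B3LYP-D3(BJ)/ma-def2-SVP (with p functions on hydrogen) and the LUMO of partner A at -1.2 eV at B3LYP-D3(BJ)/ma-def2-SVP (with p functions on hydrogen). Partner B has the HOMO of partner B at -8.2 eV at B3LYP-D3(BJ)/ma-def2-SVP (with p functions on hydrogen) and the LUMO of partner B at 0.1 eV at B3LYP-D3(BJ)/ma-def2-SVP (with p functions on hydrogen). The gap from the HOMO of partner B to the LUMO of partner A at B3LYP-D3(BJ)/ma-def2-SVP (with p functions on hydrogen), 7.0 eV, is smaller than the gap from the HOMO of partner A to the LUMO of partner B at B3LYP-D3(BJ)/ma-def2-SVP (with p functions on hydrogen), 7.6 eV.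

The cost of reaching this structure is the remaining question, and what follows is electronic energy at ωB97M-V/def2-TZVP on geometries from B3LYP-D3(BJ)/ma-def2-SVP (with p functions on hydrogen) in a conductor-like polarizable continuum model of acetonitrile wherever nothing else is named, with each barrier counted from the complex of the two partners; the geometries were optimised in that medium too. The electronic distortion energy of partner A at B3LYP-D3(BJ)/ma-def2-SVP (with p functions on hydrogen) in a conductor-like polarizable continuum model of acetonitrile, 0.2 kcal/mol, is smaller than that of partner B, 20.4 kcal/mol. Against that cost stands an electronic interaction energy of -8.8 kcal/mol between the two distorted partners at the transition state at B3LYP-D3(BJ)/ma-def2-SVP (with p functions on hydrogen) in a conductor-like polarizable continuum model of acetonitrile. The 0.2 kcal/mol of electronic energy to distort partner A, the 20.4 kcal/mol of electronic energy to distort partner B and the electronic interaction energy of -8.8 kcal/mol between them add up to the barrier of 11.8 kcal/mol in electronic energy above the separated molecules at B3LYP-D3(BJ)/ma-def2-SVP (with p functions on hydrogen) in a conductor-like polarizable continuum model of acetonitrile. Over the whole step the path records a reaction energy in electronic energy between the minima at the two ends of the path at ωB97M-V/def2-TZVP//B3LYP-D3(BJ)/ma-def2-SVP (with p functions on hydrogen) in a conductor-like polarizable continuum model of acetonitrile that comes to -15.8 kcal/mol. The height that remains is a barrier of 22.5 kcal/mol in electronic energy above the complex of the two partners at ωB97M-V/def2-TZVP//B3LYP-D3(BJ)/ma-def2-SVP (with p functions on hydrogen) in a conductor-like polarizable continuum model of acetonitrile. The blind forecast of 25.0 kcal/mol for the barrier in electronic energy above the complex of the two partners at ωB97M-V/def2-TZVP//B3LYP-D3(BJ)/ma-def2-SVP (with p functions on hydrogen) in a conductor-like polarizable continuum model of acetonitrile came out 2.5 kcal/mol too high.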